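The bonds to make and break can be read straight off `C[S@:3](=[O:1])[CH2:4][CH2:2]c1cccc(Cl)c1>>C[S:3][OH:1].Clc1cccc([CH:2]=[CH2:4])c1`: H2-O1 forms, H2-C2 breaks, C4-S3 breaks. As drawn, from left to right, this step is a sulfoxide syn elimination.

The starting material `C[S@:3](=[O:1])[CH2:4][CH2:2]c1cccc(Cl)c1` is a sulfoxide with a two-carbon chain running from sulfur to an aryl ring. Take it from the sulfur end. S3 carries three groups as drawn: a methyl group, the oxygen O1 on a double bond, and the methylene carbon C4. S3 is also drawn with a defined configuration, and it is the one stereocentre in the molecule. C4 is a plain methylene, bonded to S3 on one side and to C2 on the other. C2 is the benzylic methylene: it carries two hydrogens, one of them named H2, and the aryl ring. That ring is a benzene ring with a chlorine meta to the chain. None of the ring atoms carries a label, and neither does the methyl carbon on sulfur, so all the bookkeeping runs along O1, S3, C4, C2 and H2.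

O1 and H2 belong to the same molecule at the start, linked through S3, C4 and C2. One molecule goes in and two come out. The sulfur fragment is `C[S:3][OH:1]`: S3 keeps its methyl group and is singly bonded to O1, and O1 now bears the former H2. The carbon fragment is `[CH2:4]=[CH:2]c1cccc(Cl)c1`: C2-C4 rises to a double bond, with C2 bearing the aryl ring and one hydrogen, and C4 a terminal methylene.

Both barriers are electronic energies in the gas phase, counted from the reactant at its lowest located minimum, on geometries from B3LYP-D3(BJ)/def2-SVP. +6.0 kcal/mol: by so much this step's barrier moves from B3LYP-D3(BJ)/def2-SVP, 23.5 kcal/mol, to B3LYP-D3(BJ)/def2-TZVP, 29.5 kcal/mol. In its class, 48 steps computed alike, the same change comes to +6.5 kcal/mol in the median and to between +5.8 kcal/mol and +7.3 kcal/mol in eight of ten: this step lies inside that span. In eight of ten or more of these steps the class's median, added to the barrier at B3LYP-D3(BJ)/def2-SVP, gave the barrier at B3LYP-D3(BJ)/def2-TZVP to within 0.8 kcal/mol: on a next step of the class computed alike allow for that much. This step's own sum, 30.0 kcal/mol, misses its barrier at B3LYP-D3(BJ)/def2-TZVP by 0.5 kcal/mol: within the allowance; without the median added the miss is 6.0 kcal/mol; this step is one of the 48 steps counted.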